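`C=[C:9]([C:7](N)=O)[CH2:8]C`

A: The changing bonds lie in a ring of four atoms: C9, C7, H8 and C8. The reactant is `C=[C:9]([C:7](N)=O)[CH2:8]C`. C9 carries the amide carbon C7, a terminal methylene group through a double bond, and C8. C8 holds H8 and a methyl group.

B: And the products?

A: There are two molecules, `C=[C:9]=[CH:8]C` and `N[CH:7]=O`. Read around the ring: C8-H8 breaks, C7-H8 forms, C7-C9 breaks, and C8-C9 rises to a double bond. H8 is bonded to C8 in the reactant and to C7 in the product.

B: C7 bears an oxygen and an amino group. C8 and C7 are both attached to C9, so H8 has to bridge two atoms that share a neighbour. Where does H8 sit at the saddle point, and how long is the carbon-carbon bond that has to go?

A: The calculation gives lengths of 1.21 Å for C7-H8 and 1.81 Å for C8-H8 and 1.62 Å for C7-C9 at the transition state.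

B: Lengths alone leave open how much bonding is left. What scale do you use?

A: For both quantities, by bond order is meant the Wiberg bond order in the IAO basis, by charge the IAO charge, at B3LYP-D3(BJ)/def2-SVP on the data set's geometries. On the hydrogen's two contacts, C8-H8 has made 81% of its change in bond order at the transition state, and C7-H8 has made 76% of its change in bond order.

B: Now the bond from C9 to the amide carbon.

A: There the calculation finds that C7-C9 has made 22% of its change in bond order. For the comparison with the hydrogen's new bond, C7-H8 is further along than C7-C9 at the transition state.

B: How does the remaining bonding of the two breaking bonds compare?

A: By the calculation, the bond order of C7-C9 at the transition state, 0.76, is larger than that of C8-H8, 0.18.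

B: Has the allene double bond appeared at C8-C9?

A: The calculation shows a bond order of 1.13 for C8-C9 at the transition state.

B: Does charge pile up anywhere in the ring?

A: The calculation puts a charge of 0.30 e on C7, and a charge of 0.06 e on H8.

B: Does the saddle point look like either side overall?

A: Averaged over the ring, the three forming and breaking bonds have made 60% of their change in bond order on average, and this is a central transition state.

B: Then the energies. State the convention.

A: A note on it: unless something else is named, an energy here is an electronic energy at B3LYP-D3/TZVP in the gas phase, and a barrier is counted from the reactant as the data set optimised it on its own. The saddle point and the energies, at B3LYP-D3/TZVP, come from the RGD1 data set, which assigned the saddle point to this reaction with a trained classifier and reports no path followed from it at a DFT level; ours, on the data set's geometries, are the bond orders and charges, at B3LYP-D3(BJ)/def2-SVP.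

B: How high is the climb?

A: The calculation gives a 109.8 kcal/mol barrier in electronic energy at B3LYP-D3/TZVP in the gas phase (above the reactant as the data set optimised it on its own).

B: How do the two sides compare?

A: The calculation gives a reaction energy in electronic energy at B3LYP-D3/TZVP in the gas phase (between the molecules of the two sides, each as the data set optimised it on its own) that comes to 35.8 kcal/mol.

B: And the way back, from the allene and the formamide?

A: For that direction the calculation gives a reverse barrier of 73.9 kcal/mol in electronic energy at B3LYP-D3/TZVP in the gas phase (above the separate products, each as the data set optimised it on its own).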